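`CC[C@@H]1[C@@H](C(=O)OC)[C@:1]2(C)[N:4]=[N:7][C@H:6]1[N:8]=[N:9]2>>CC[C@@H]1[C@@H](C(=O)OC)[C:1](C)=[N:4][N:7]=[CH:6]1.[N:8]#[N:9]`

`COC(=O)[C@H]1[C@H](C(F)(F)F)[C@@H:6]2[N:7]=[N:4][C@@:1]1(C)[N:9]=[N:8]2>>COC(=O)[C@H]1[C@H](C(F)(F)F)[CH:6]=[N:7][N:4]=[C:1]1C.[N:8]#[N:9]`

One class holds both reactions shown: taken from left to right as drawn, either one is a retro-Diels-Alder loss of dinitrogen from the bridged adduct of an azine and an alkene or allene.

A single group separates the two structures: the ethyl member carries an ethyl group on a ring carbon, and the trifluoromethyl member carries a trifluoromethyl group on the same ring carbon. On the left-hand side of each reaction stands one bridged molecule. Its bridgehead atoms are C1, which bears a methyl group, and C6, which bears a hydrogen. Three bridges join them: N4 and N7 linked by a double bond, N8 and N9 linked by a double bond, and two ring carbons, one bearing the methyl ester group and the other the changed group. On the right-hand side stand two molecules: a six-membered ring made up of C1, N4, N7, C6 and those two ring carbons, and dinitrogen, made up of N8 and N9. The bond changes are the same in both reactions. C1-N9 breaks, and N8-C6 breaks. C1-N4 rises to a double bond, and C6-N7 rises to a double bond. N7-N4 drops to a single bond. N9-N8 rises to a triple bond. The ring carbon bearing the changed group is bonded to C6. On both sides of each reaction, the ethyl or trifluoromethyl group therefore stands next to an atom whose bonds change, and on no such atom itself.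

A reaction energy is, for both members, the difference between the separate, relaxed molecules of the two sides, left-hand side subtracted from right-hand side; a difference of 1.0 kcal/mol or less is too close to call; above that, the lower reaction energy is the more negative or less positive one; the structures of reactants and products were optimised once, in the gas phase, and both media use them; what is compared throughout is the electronic reaction energy at B3LYP-D3(BJ)/def2-SVP.

The ethyl member's reaction energy in the gas phase amounts to -32.2 kcal/mol, the trifluoromethyl member's to -34.0 kcal/mol: the trifluoromethyl member is lower in reaction energy by 1.8 kcal/mol.

In a conductor-like polarizable continuum model of toluene the reaction energy of the ethyl member is -32.3 kcal/mol and that of the trifluoromethyl member -34.3 kcal/mol; the trifluoromethyl member's reaction energy is the lower of the two, by 2.0 kcal/mol.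

The trifluoromethyl member's reaction energy less the ethyl member's equals the energy of an exchange on paper, in which the trifluoromethyl member's reaction runs forwards and the ethyl member's backwards.

From the gas phase to the conductor-like model of toluene, -0.1 kcal/mol is the shift of the ethyl member's reaction energy and -0.3 kcal/mol that of the trifluoromethyl member's; that takes the difference from -1.8 kcal/mol to -2.0 kcal/mol: a change of 0.2 kcal/mol.

From 385 reactions of this class 416 pairs were formed and counted: this change of medium shifts a reaction energy by 1.3 kcal/mol and the difference within a pair by 0.2 kcal/mol, median sizes; in eight pairs out of ten the difference changes by at most 0.4 kcal/mol; a lower member is named in the gas phase in 191 pairs; in the conductor-like model of toluene that member stays lower in 179, gives way in none, and the call is too close in 12; this pair is one of the pairs counted for the class.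

Given a further pair from this class, take the difference as it stands in the gas phase and use that value in the conductor-like model of toluene: eight pairs out of ten stay within 0.4 kcal/mol; the ranking is kept in 179 of 191 ranked pairs; a difference changes by 0.2 kcal/mol in the median, a reaction energy on its own shifts by 1.3 kcal/mol: at least twice as much; what is measured is the change of medium, not the error of the continuum model.

This pair: a change of 0.2 kcal/mol in the difference, within the 0.4 kcal/mol that covers eight pairs in ten; the ranking is the same both times: the trifluoromethyl member lies lower in the gas phase and in the conductor-like model of toluene.

How often such an estimate holds was counted on some computed cases of the class; for further cases it may hold less often.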